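`CC[C:1](=[O:9])/[CH:4]=[C:2](/C)[O:5][C:6](=O)C1CC1>>CC/[C:1]([O:9][C:6](=O)C1CC1)=[CH:4]/[C:2](C)=[O:5]`

`CC[C:1](=[O:9])/[CH:4]=[C:2](/C)[O:5][C:6](=O)c1ccc(Cl)cc1>>CC/[C:1]([O:9][C:6](=O)c1ccc(Cl)cc1)=[CH:4]/[C:2](C)=[O:5]`

The two reactions drawn here belong to one class: read from left to right, each is a 1,5-shift of an acyl group between the two oxygens of an enol ester of a 1,3-dicarbonyl compound.

The single change between the two structures lies on C6: the cyclopropyl member carries a cyclopropyl group there, and the 4-chlorophenyl member carries a 4-chlorophenyl group, a benzene ring with its chlorine para to C6. Everything else in the two drawings is identical. The backbone of each reactant is an open chain. At one end stands C1, a ketone carbon that bears an ethyl group and the doubly bonded O9. C1 is joined to C4, which carries one hydrogen, and C4 is doubly bonded to C2. C2 bears a methyl group and O5, the ester oxygen joined to C6. C6 is the carbonyl carbon of the acyl group. In both reactions O9-C6 forms and O5-C6 breaks. In the same step, as drawn, C1-C4 rises to a double bond, C2-O5 rises to a double bond, O9-C1 drops to a single bond and C4-C2 drops to a single bond. The changed group sits directly on C6, the atom shared by the forming and the breaking bond; no bond inside the group forms or breaks. Each product is an enol ester and an isomer of its reactant: the ester oxygen is O9 on the ethyl-bearing C1, and C2, with its methyl group, is the ketone carbon.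

Two barriers that lie 1.0 kcal/mol or less apart count as too close to call; one set of geometries, from the gas phase, serves both media; the barriers are told in electronic energy, all of them at B3LYP-D3(BJ)/def2-SVP; for either member a barrier is the height above the reactant at its lowest located minimum.

In the gas phase the calculation gives 14.3 kcal/mol for the cyclopropyl member and 15.4 kcal/mol for the 4-chlorophenyl member: the two lie 1.1 kcal/mol apart, and the cyclopropyl member has the lower barrier.

The cyclopropyl member's barrier stands at 14.5 kcal/mol and the 4-chlorophenyl member's at 15.5 kcal/mol in a conductor-like polarizable continuum model of acetonitrile: the two lie 1.0 kcal/mol apart, too close to call.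

Set against the gas phase, the conductor-like model of acetonitrile moves the cyclopropyl member's barrier by +0.2 kcal/mol and the 4-chlorophenyl member's by +0.1 kcal/mol; taken as the 4-chlorophenyl member's barrier less the cyclopropyl member's, the gap is +1.1 kcal/mol in the gas phase and +1.0 kcal/mol in the conductor-like model of acetonitrile, a move of 0.1 kcal/mol.

Across 311 counted pairs of 235 reactions in this class, a single barrier moves by a median of 0.5 kcal/mol, the gap of a pair by a median of 0.3 kcal/mol, signs left aside; eight of ten gaps keep within 0.8 kcal/mol; among the 175 pairs with a called gap in the gas phase the order is the same in the conductor-like model of acetonitrile for 149, the other way round for none and too close to call for 26; this pair is one of those counted.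

With a further pair of the class in view, the gap in the gas phase stands for the gap in the conductor-like model of acetonitrile, give or take 0.8 kcal/mol in eight cases of ten; the barriers themselves move somewhat further: 0.5 kcal/mol in the median against 0.3 kcal/mol, less than twice as far; the 0.8 kcal/mol comes from the spread of the gaps' moves and holds nothing of the error of the continuum model.

Here the gap moves by 0.1 kcal/mol and so lies within the 0.8 kcal/mol that eight of ten keep; the order of the two is called in the gas phase and too close to call in the conductor-like model of acetonitrile.

How often such an estimate holds was counted on some computed cases of the class; for further cases it may hold less often.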